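In the reaction `C[C@:7]1(c2ccc(C#N)cc2)[CH:3]=[CH:2][CH2:8][S:5]1(=O)=O>>C/[C:7](c1ccc(C#N)cc1)=[CH:3]/[CH:2]=[CH2:8].O=[S:5]=O`, the groups at the reacting atoms can be read directly from the drawing: C7 carries a methyl group and a para-cyanophenyl ring, C3 and C2 carry one hydrogen each, C8 carries two hydrogens, and S5 carries two oxygens. As drawn, from left to right, this step is a cheletropic loss of sulfur dioxide from a 3-sulfolene to a diene.

The reactant, `C[C@:7]1(c2ccc(C#N)cc2)[CH:3]=[CH:2][CH2:8][S:5]1(=O)=O`, has a five-membered ring that runs from S5 through C7, C3, C2 and C8 back to S5. Its one ring double bond joins C3 and C2, and S5 is bonded to both C7 and C8. The two carbons attached to sulfur are thus drawn differently: C7 has four different neighbours, namely the methyl carbon, the aryl carbon, C3 and S5, and is drawn with a defined configuration, while C8 is a methylene carbon between C2 and S5. The cyano group stands on the aryl ring at the position para to C7. The drawing shows no change of bonding in the methyl group, the aryl ring or the cyano group.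

In this step C7-S5 breaks and C8-S5 breaks, and S5 departs with both of its oxygens as sulfur dioxide, `O=S=O`. Within the carbon chain, C7-C3 rises to a double bond, C2-C8 rises to a double bond, and C3-C2 drops to a single bond. The product `[CH2:8]=[CH:2]/[CH:3]=[C:7](/C)c1ccc(C#N)cc1` is an open-chain diene in which C7 bears the methyl and aryl groups and is no stereocentre, and C8 is a terminal methylene carbon. The drawn structures name the bonds that change; they leave open the sequence in which those changes occur.

B3LYP-D3(BJ)/def2-SVP, gas phase, for energies, geometries and harmonic frequencies alike; in this class one molecule passes through the saddle point, and both barriers count from the reactant at its lowest located minimum. Zero-point energy is what a molecule's vibrations keep at absolute zero; a barrier takes in its change from starting point to saddle point. 18.3 kcal/mol in electronic energy, 16.0 kcal/mol with zero-point energy: a correction of -2.3 kcal/mol. Four in five of 488 counted reactions of the class show a correction from -2.2 kcal/mol to -1.7 kcal/mol, median -2.0 kcal/mol. Taking 2.0 kcal/mol off the electronic barrier of each of these reactions gave the one with zero-point energy to within 0.3 kcal/mol in at least four cases in five: the margin to keep. What the median correction gives here, 16.3 kcal/mol, misses the computed 16.0 kcal/mol by 0.3 kcal/mol: inside the margin. B3LYP-D3(BJ)/def2-SVP puts this step's electronic barrier too low: on the same geometries ωB97M-V/def2-TZVP gives 32.3 kcal/mol.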